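`CC(C)[NH+:5]([O-:2])[CH:6](C)C`

Two isopropyl groups sit on the nitrogen in this step, one of them through its labelled methine carbon C6, and the same nitrogen, N5, also carries the oxygen O2 and a hydrogen: `CC(C)[NH+:5]([O-:2])[CH:6](C)C>>CC(C)[NH:5][O:2][CH:6](C)C`. In this step, as in every member of its class, a carbon-oxygen bond forms and a carbon-nitrogen bond breaks; the members are steps that start from one molecule, all from a public data set and recomputed here. The class takes in which changing bonds share an atom and leaves out all else in a structure; in size the members go up to 10 non-hydrogen atoms. The starting molecule is the oxide of diisopropylamine, drawn as a charge pair on neighbouring atoms: N5 carries the formal plus charge and four bonds, O2 the formal minus charge and its single bond to N5. O2 bears nothing else, neither hydrogen nor carbon. C6 bears one hydrogen and two methyl groups, and its fourth bond runs to N5. C6 and O2 are both bound to N5 and not yet to each other. The two changing bonds share C6, and N5 and O2 are neighbours, so the isopropyl group passes from the nitrogen to the adjacent oxygen as C6-N5 breaks and C6-O2 forms. The product is an alkoxyamine, and new in it is the bond from C6 to O2: O2 now bears C6 and N5, N5 bears a hydrogen and one isopropyl group, and neither atom carries a formal charge. The geometries come from B3LYP-D3(BJ)/def2-SVP; the barriers, electronic energies in the gas phase, count from the minimum at the reactant end of the path. This step's barrier is 54.9 kcal/mol at B3LYP-D3(BJ)/def2-SVP and 56.0 kcal/mol at ωB97M-V/def2-TZVP: it moves by +1.1 kcal/mol. In its class, 145 steps computed alike, the same change comes to +0.6 kcal/mol in the median and to between -2.4 kcal/mol and +2.8 kcal/mol in eight of ten: this step lies inside that span. A median move of +0.6 kcal/mol is less than the scatter around it: the allowance counts for more than the median; the barrier at ωB97M-V/def2-TZVP of a next step computed alike is estimated by its barrier at B3LYP-D3(BJ)/def2-SVP with the class's median added, give or take 3.0 kcal/mol: in the class itself that held for eight of ten or more of the steps. On this step itself the barrier at B3LYP-D3(BJ)/def2-SVP lies 1.1 kcal/mol from the one at ωB97M-V/def2-TZVP; the median added brings it to 55.5 kcal/mol, 0.5 kcal/mol away: within the allowance. This step belongs to the 145 steps counted.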